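In `CCCc1cn[c:4]([O:6]/[CH:5]=[N:2]/C)nc1>>CCCc1cn[c:4]([N:2](C)[CH:5]=[O:6])nc1`, C4-N2 has to form and C4-O6 has to break. C4 is a ring carbon, flanked by the two nitrogen atoms of a six-membered ring that also carries a propyl group. On the left, O6 links C4 to C5, and C5 is doubly bonded to N2, which bears a methyl group. On the right, N2 holds C4, the methyl group and C5, and C5 is doubly bonded to O6. C5 keeps both of these neighbours across the arrow: O6-C5 rises to a double bond, and C5-N2 drops to a single bond. The ring has passed from oxygen to nitrogen. The step drawn here, read from left to right, is a Chapman rearrangement.

The saddle point of this step and the minima on both sides were optimised at B3LYP-D3(BJ)/def2-SVP, and every other level here is a single point on those geometries. A barrier is always a barrier at some level, and that leaves two open questions for this one saddle point. How high is it at each level? And how far does each number lie from the figure at the geometry's own level? Here the level is B3LYP-D3(BJ)/def2-SVP in the gas phase, energies are told in electronic energy and a barrier is measured from the reactant at its lowest located minimum, save where something else is named.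

At the level of the geometry itself, the calculation finds a barrier of 35.3 kcal/mol at B3LYP-D3(BJ)/def2-SVP in the gas phase, in electronic energy, above the reactant at its lowest located minimum. The first single point gives a barrier of 33.3 kcal/mol at PBE0-D3(BJ)/def2-SVP//B3LYP-D3(BJ)/def2-SVP in the gas phase, in electronic energy, above the reactant at its lowest located minimum. A second single point comes to a barrier of 36.8 kcal/mol at ωB97M-V/def2-TZVP//B3LYP-D3(BJ)/def2-SVP in the gas phase, in electronic energy, above the reactant at its lowest located minimum. The third delivers a barrier of 36.8 kcal/mol at ωB97X-D/def2-TZVP//B3LYP-D3(BJ)/def2-SVP in the gas phase, in electronic energy, above the reactant at its lowest located minimum.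

What of the two ends of the path, with C4-N2 made and C4-O6 gone? The geometry's own level assigns the step a reaction energy of -27.9 kcal/mol at B3LYP-D3(BJ)/def2-SVP in the gas phase, in electronic energy, between the reactant and the product, each at its lowest located minimum. The first single point yields a reaction energy of -29.2 kcal/mol at PBE0-D3(BJ)/def2-SVP//B3LYP-D3(BJ)/def2-SVP in the gas phase, in electronic energy, between the reactant and the product, each at its lowest located minimum. From the second comes a reaction energy of -23.6 kcal/mol at ωB97M-V/def2-TZVP//B3LYP-D3(BJ)/def2-SVP in the gas phase, in electronic energy, between the reactant and the product, each at its lowest located minimum. The third supplies a reaction energy of -25.3 kcal/mol at ωB97X-D/def2-TZVP//B3LYP-D3(BJ)/def2-SVP in the gas phase, in electronic energy, between the reactant and the product, each at its lowest located minimum.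

Now the second question, taken for the barriers and in the same order of levels. For the first single point, from B3LYP-D3(BJ)/def2-SVP to PBE0-D3(BJ)/def2-SVP//B3LYP-D3(BJ)/def2-SVP the barrier, counted from the reactant at its lowest located minimum, falls by 2.0 kcal/mol; both barriers are in electronic energy in the gas phase. For the second, from B3LYP-D3(BJ)/def2-SVP to ωB97M-V/def2-TZVP//B3LYP-D3(BJ)/def2-SVP the barrier, counted from the reactant at its lowest located minimum, rises by 1.5 kcal/mol; both barriers are in electronic energy in the gas phase. And for the third, from B3LYP-D3(BJ)/def2-SVP to ωB97X-D/def2-TZVP//B3LYP-D3(BJ)/def2-SVP the barrier, counted from the reactant at its lowest located minimum, rises by 1.5 kcal/mol; both barriers are in electronic energy in the gas phase.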